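The bonds to make and to break, by their atom labels, can all be read from `CCC(=O)/[CH:8]=[CH:2]/[CH:6]=[CH:5]/COC[CH:7]=[CH2:1]>>CCC(=O)[C@H:8]1[CH2:1][C@H:7]2COC[C@H:5]2[CH:6]=[CH:2]1`. The step drawn here, read from left to right, is an intramolecular Diels-Alder reaction.

The reactant is a single open chain with no ring in it. At one end sits a ketone, with an ethyl group on one side of the carbonyl carbon and C8 on the other. From C8 the diene runs through C2 and C6 to C5, and its two double bonds, C2-C8 and C5-C6, are both drawn trans. C5 carries a methylene group, which leads to an ether oxygen and a second methylene group, and that one is attached to C7. C7 is the inner carbon of a terminal alkene, and C1 is the methylene end of that alkene. Three atoms of tether therefore link C5 and C7.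

Two bonds form: C5-C7 and C8-C1. No bond breaks outright. C2-C8 drops to a single bond, C5-C6 drops to a single bond, and C7-C1 drops to a single bond, while C6-C2 rises to a double bond. The ketone, the ethyl group and the ether oxygen take no part in any of these changes.

The product `CCC(=O)[C@@H:8]1[CH:2]=[CH:6][C@@H:5]2COC[C@@H:7]2[CH2:1]1` has two new rings fused at C5 and C7. One is a six-membered carbon ring through C8, C1, C7, C5, C6 and C2, and the other is a five-membered ring holding the ether oxygen. C8 now bears the ketone side chain and one hydrogen, C1 is a ring methylene, and C5, C7 and C8 are drawn as stereocentres.

Both barriers are electronic energies in the gas phase, counted from the reactant at its lowest located minimum, on geometries from B3LYP-D3(BJ)/def2-SVP. This step's barrier is 21.0 kcal/mol at B3LYP-D3(BJ)/def2-SVP and 25.5 kcal/mol at ωB97M-V/def2-TZVP: it moves by +4.5 kcal/mol. Among the 329 steps of its class computed alike the median move is +5.0 kcal/mol; between +4.1 kcal/mol and +6.1 kcal/mol lie eight of ten: this step lies inside that span. A next step of this class computed alike: its barrier at B3LYP-D3(BJ)/def2-SVP plus the class's median, give or take 1.1 kcal/mol, is what to expect at ωB97M-V/def2-TZVP: it held in eight of ten or more of these steps. For this step too the sum came within the allowance: 26.0 kcal/mol, 0.5 kcal/mol from its barrier at ωB97M-V/def2-TZVP.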